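On seeing the structures, the forecaster thought of a ring closure in which four carbons of one molecule add across a double bond of the other. The two molecules are `CC[C:4]1=[CH:6][CH:3]=[CH:1]C1` and `[CH2:8]=[C:7](Br)C=O`, and the adduct is `CC[C@@:4]12[CH:6]=[CH:3][C@@H:1](C1)[CH2:8][C@:7]2(Br)C=O`. As drawn, C4-C7 forms and C1-C8 forms, so a new six-membered ring closes. In the same step C4-C6 drops to a single bond, C3-C1 drops to a single bond, C7-C8 drops to a single bond, and C6-C3 rises to a double bond. For the naming of the two molecules, partner A is `CC[C:4]1=[CH:6][CH:3]=[CH:1]C1`, which bears C1, C3, C4 and C6, and partner B is `[CH2:8]=[C:7](Br)C=O`, which bears C7 and C8.

What could be read off the substituents? The ethyl group sits on C4. The bromine and the formyl group both sit on C7. C1 and C8 carry only hydrogen besides their carbon neighbours. The forecaster reasoned that C4 and C7 would both become quaternary carbons when joined. It reasoned that this bond should therefore trail its companion at the saddle point. The link between the two unsubstituted ends was expected to be the one that has come on further, and the gap between the two lengths was expected to be wide.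

Where along the way would the saddle point lie? The forecaster argued that the reaction should release much energy. It thought that the bond running in front would be the unencumbered one. From both points the forecaster concluded that the transition state should come early on average.

How high would the barrier be? The forecaster pictured the parent pair without ethyl group and bromine as its starting value. It reasoned that the two groups on the C4 and C7 pair would push the barrier up through repulsion. It thought that the bromine should give some of this back by activating the double bond. The guessed barrier would thus stand somewhat above the parent value.

Now to the geometry of the optimised saddle point, whose reacting atoms form a ring of six atoms in the endo arrangement, with the formyl group s-cis to the C7-C8 double bond. Between the unsubstituted ends the calculation finds C1-C8 measuring 2.00 Å at the transition state. On this length, the forecast of 2.10 Å for C1-C8 was 0.10 Å too long, which counts as a hit.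

The other new bond joins the two substituted carbons. Here the optimised structure has C4-C7 measuring 2.92 Å. The forecast of 2.65 Å for C4-C7 was 0.27 Å too short.

How far have the two bonds come in electronic terms? A convention is needed for that: by bond order is meant the Wiberg bond order in the IAO basis, by charge the IAO charge, at B3LYP-D3(BJ)/def2-SVP. On this footing C1-C8 stands at 49% of its change in bond order at the transition state, while C4-C7 stands at 11% of its change in bond order. The motion at the saddle point, with a single imaginary frequency of 448i cm-1, can be divided between the two bonds: of the stretching of the two forming bonds in the imaginary mode, C1-C8 makes up 96%. For the pair as a whole, on average the two forming bonds stand at 30% of their change in bond order at the transition state. As to the place of the saddle point on the path, the blind forecast that the transition state would be early holds: the saddle point is early.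

What remains is the height of the barrier. The convention of the energies comes with it: barriers are counted from the separated molecules; unless something else is named they are given in free energy (low modes after Grimme, 1 M), in the gas phase, at ωB97M-V/def2-TZVP//B3LYP-D3(BJ)/def2-SVP. The choice of method matters for the value: with the saddle point and the minima on both sides kept as optimised at B3LYP-D3(BJ)/def2-SVP, the barrier in free energy (low modes after Grimme, 1 M) above the separated molecules in the gas phase comes to 15.0 kcal/mol at B3LYP-D3(BJ)/def2-SVP, 18.7 kcal/mol at M06-2X/6-31G(d), 19.3 kcal/mol at ωB97X-D/def2-SVP, 23.2 kcal/mol at ωB97X-D/def2-TZVP and 22.8 kcal/mol at ωB97M-V/def2-TZVP. The reference value of this text is a 22.8 kcal/mol barrier in free energy (low modes after Grimme, 1 M) above the separated molecules at ωB97M-V/def2-TZVP//B3LYP-D3(BJ)/def2-SVP in the gas phase. Set against that value, the blind forecast of 25.0 kcal/mol for the barrier in free energy (low modes after Grimme, 1 M) above the separated molecules at ωB97M-V/def2-TZVP//B3LYP-D3(BJ)/def2-SVP in the gas phase was 2.2 kcal/mol too high.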